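Fluoro member: `F[C:2]([CH:5]=[C:9]=[O:6])=[O:3].[CH2:10]=[O:4]>>F[C:2]1=[CH:5][C:9](=[O:6])[O:4][CH2:10][O:3]1`. Bromo member: `Br[C:2]([CH:5]=[C:9]=[O:6])=[O:3].[CH2:10]=[O:4]>>Br[C:2]1=[CH:5][C:9](=[O:6])[O:4][CH2:10][O:3]1`. One class holds both reactions shown: taken from left to right as drawn, either one is a [4+2] cycloaddition of an alpha-oxoketene with a carbonyl compound to a 1,3-dioxin-4-one.

Same in both members: the left-hand side is two molecules, formaldehyde (C10, O4) and a ketene chain in which C5 stands between C2, which carries the double-bonded O3, and C9, which carries O6. The right-hand side is one molecule, a six-membered ring running C2, C5, C9, O4, C10, O3. O3-C10 closes the ring on one side, C9-O4 closes it on the other. As drawn, no atom pair loses its bond altogether. C2-C5 rises to a double bond. O3-C2 drops to a single bond, C5-C9 drops to a single bond, C10-O4 drops to a single bond. The one changed group is the halogen: fluorine in the fluoro member, bromine in the bromo member. On both sides it sits on C2, an atom whose bonds change, and C2 is next to O3, an end of the new O3-C10 bond.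

Which member has the lower, that is the more negative, reaction energy is said only for differences above 1.0 kcal/mol; one definition serves both members: right-hand side less left-hand side, taken between the separate, relaxed molecules of the two sides; reactants and products keep their gas-phase structures, and the solvent model is applied to these in a single-point calculation; what is compared throughout is the electronic reaction energy at B3LYP-D3(BJ)/def2-SVP. The fluoro member's reaction energy in the gas phase amounts to -23.0 kcal/mol, the bromo member's to -23.9 kcal/mol; with a difference of 0.9 kcal/mol no lower member is named. The fluoro member has a reaction energy of -22.5 kcal/mol in a conductor-like polarizable continuum model of toluene, the bromo member one of -23.6 kcal/mol: the bromo member is lower in reaction energy by 1.1 kcal/mol. Subtracting the fluoro member's reaction energy from the bromo member's gives the energy of a formal exchange: the bromo member's reaction forwards, the fluoro member's backwards. Putting the conductor-like model of toluene in place of the gas phase shifts the fluoro member's reaction energy by +0.5 kcal/mol and the bromo member's by +0.3 kcal/mol; the difference was -0.9 kcal/mol and becomes -1.1 kcal/mol: a change of 0.2 kcal/mol. For this class the count runs over 824 pairs, which draw on 468 reactions: by size, reaction energies shift by 0.9 kcal/mol in the median and differences change by 0.3 kcal/mol; eight in ten differences change by no more than 0.6 kcal/mol; of 551 pairs with a lower member in the gas phase, that member is still the lower in the conductor-like model of toluene in 524, the other one in none, and the call is too close in 27; this pair was itself counted. If the pair is a new one of this class, the difference in the gas phase is kept as the estimate in the conductor-like model of toluene, with 0.6 kcal/mol either way covering eight cases out of ten; in 524 of the 551 ranked pairs the lower member stays the same; one reaction energy alone shifts by 0.9 kcal/mol in the median, at least double the 0.3 kcal/mol of a difference; the counts compare one setting with the other and give no verdict on the continuum model. Held against that rule, this pair's difference changes by 0.2 kcal/mol, within the rule's 0.6 kcal/mol; and a ranking is possible in the conductor-like model of toluene (the bromo member lower) but not in the gas phase.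

How often such an estimate holds was counted on some computed cases of the class; for further cases it may hold less often.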